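`FC(F)(F)/[CH:5]=[CH:7]/[O:9][CH2:6][C:1]#[CH:3]>>FC(F)(F)[C@H:5]([CH:3]=[C:1]=[CH2:6])[CH:7]=[O:9]`

`COc1ccc(/[CH:5]=[CH:7]/[O:9][CH2:6][C:1]#[CH:3])cc1>>COc1ccc([C@H:5]([CH:3]=[C:1]=[CH2:6])[CH:7]=[O:9])cc1`

The pair shown is made of two reactions of a single class: each time, from left to right as drawn, a propargyl Claisen-type [3,3]-sigmatropic rearrangement to an allene.

The single change between the two structures is the group on C5: a trifluoromethyl group in the trifluoromethyl member, a 4-methoxyphenyl group in the 4-methoxyphenyl member. On the left-hand side of each reaction stands an open-chain ether: C5 is double-bonded to C7, C7 carries O9, O9 carries C6, and C6 is attached to C1 of the terminal alkyne C1-C3. On the right-hand side stands one open-chain molecule with an aldehyde and an allene: C7 is the aldehyde carbon, O9 its oxygen, and C3, C1 and C6 make up the allene, with C6 as its methylene end. New on the right-hand side is C5-C3, which forms between the carbon bearing the group and the allene. Gone is O9-C6, which breaks. C7-O9 rises to a double bond, C6-C1 rises to a double bond, and C5-C7 drops to a single bond. C1-C3, a triple bond on the left-hand side, is a double bond on the right-hand side. On both sides the group is bonded directly to C5, an atom whose bonds change. In the 4-methoxyphenyl member the methoxy group stands on the ring position para to the carbon bound to C5.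

At neither level is a structure relaxed again: reactants and products stand as optimised at B3LYP-D3(BJ)/def2-SVP; a difference of 1.0 kcal/mol or less is too close to call; above that, the lower reaction energy is the more negative or less positive one; the four reaction energies are electronic energies, computed for the gas phase; a reaction energy is, for both members, the difference between the reactant and the product, each at its lowest located minimum, left-hand side subtracted from right-hand side.

The trifluoromethyl member has a reaction energy of -20.8 kcal/mol at B3LYP-D3(BJ)/def2-SVP, the 4-methoxyphenyl member one of -20.4 kcal/mol: a difference of 0.4 kcal/mol, too close to call.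

At B3LYP-D3(BJ)/def2-TZVP the trifluoromethyl member shows a reaction energy of -19.6 kcal/mol, the 4-methoxyphenyl member one of -20.8 kcal/mol; the difference comes to 1.2 kcal/mol, and the lower value belongs to the 4-methoxyphenyl member.

On paper, the 4-methoxyphenyl member's reaction forwards and the trifluoromethyl member's backwards add up to an exchange, whose energy is the 4-methoxyphenyl member's reaction energy less the trifluoromethyl member's.

The shifts from B3LYP-D3(BJ)/def2-SVP to B3LYP-D3(BJ)/def2-TZVP are +1.2 kcal/mol (the trifluoromethyl member) and -0.4 kcal/mol (the 4-methoxyphenyl member): the difference goes from +0.4 kcal/mol to -1.2 kcal/mol, a change of 1.6 kcal/mol.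

In this class, where 79 pairs of 54 reactions are counted, a pair's difference changes by a median of 0.4 kcal/mol, against 0.3 kcal/mol for a reaction energy alone, both as sizes; in eight pairs out of ten the change is 0.9 kcal/mol or less; a lower member can be named at B3LYP-D3(BJ)/def2-SVP in 69 pairs: at B3LYP-D3(BJ)/def2-TZVP the same member is lower in 65, the other in none, and the call is too close in 4; the pairs counted for the class include this pair.

For a pair of the class that was not counted, estimate the difference at B3LYP-D3(BJ)/def2-TZVP by the one at B3LYP-D3(BJ)/def2-SVP; eight times out of ten the two lie within 0.9 kcal/mol; the ranking is kept in 65 of 69 ranked pairs; here the difference is no steadier than a single reaction energy, whose median shift is 0.3 kcal/mol against 0.4 kcal/mol; the counts compare one setting with the other and give no verdict on either level.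

In this pair the difference changes by 1.6 kcal/mol, outside the rule's 0.9 kcal/mol; at B3LYP-D3(BJ)/def2-SVP no lower member can be named, while at B3LYP-D3(BJ)/def2-TZVP the 4-methoxyphenyl member lies lower.

How often such an estimate holds was counted on some computed cases of the class; for further cases it may hold less often.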